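`[N-:5]=[N+:3]=[O:1].CC(C)(C)[CH:9]=[CH2:4]>>CC(C)(C)[C@H:9]1[N:5]=[N:3][O:1][CH2:4]1`

`[N-:5]=[N+:3]=[O:1].CN(C)C(=O)[CH:9]=[CH2:4]>>CN(C)C(=O)[C@@H:9]1[N:5]=[N:3][O:1][CH2:4]1`

Each of the two reactions drawn here, read from left to right, is a 1,3-dipolar cycloaddition of nitrous oxide to an alkene.

The single change between the two structures is the group on C9: a tert-butyl group in the tert-butyl member, a dimethylcarbamoyl group in the dimethylcarbamoyl member. In the tert-butyl member, C9 is attached to a quaternary carbon bearing three methyl groups; in the dimethylcarbamoyl member, C9 is attached to a carbonyl carbon whose other substituent is a nitrogen with two methyl groups. All else is shared. The other reactant, nitrous oxide, is a chain of three atoms, N5, N3 and O1, with a formal negative charge on N5 and a formal positive charge on N3. Each alkene is terminal: C4 is a methylene end, and C9 bears one hydrogen and the varied group. In both reactions, O1-C4 forms at one end of the chain and N5-C9 at the other, in the same step. C4-C9 drops to a single bond, and so does O1-N3; no bond is drawn as breaking. The varied group stands directly on C9, an atom that gains a new bond, and lies outside the new ring. Each product is a ring of five atoms, joined in the sequence C9, N5, N3, O1, C4, with a double bond between the two nitrogens and no formal charges. C9 is now a stereocentre that still carries the group.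

The level B3LYP-D3(BJ)/def2-SVP and the gas phase apply to every barrier here; a gap is called only where it is larger than 1.0 kcal/mol; the geometries come from B3LYP-D3(BJ)/def2-SVP for both kinds of energy, the harmonic frequencies from the same level; the two barriers have the same kind of zero: the separated molecules; for the free energies every molecule counts as an ideal gas at 1 atm and 298.15 K; the free energy, unlike the electronic energy, counts that two separate molecules give up free motion to reach one saddle point. For the tert-butyl member the barrier in electronic energy is 23.6 kcal/mol, for the dimethylcarbamoyl member it is 21.1 kcal/mol: the dimethylcarbamoyl member has the lower barrier, by 2.5 kcal/mol. In free energy one finds a barrier of 35.7 kcal/mol for the tert-butyl member and of 34.0 kcal/mol for the dimethylcarbamoyl member; the dimethylcarbamoyl member's is the lower by 1.7 kcal/mol. The barriers move by +12.1 kcal/mol for the tert-butyl member and by +12.9 kcal/mol for the dimethylcarbamoyl member between electronic energy and free energy; with its sign, as the dimethylcarbamoyl member's barrier less the tert-butyl member's, the gap reads -2.5 kcal/mol and then -1.7 kcal/mol: a move of 0.8 kcal/mol. For the 214 pairs counted in this class, which 201 reactions make up, 12.1 kcal/mol is the median size of a barrier's move and 0.3 kcal/mol that of a gap's; eight of ten gaps move by 0.7 kcal/mol or less; the order that is called in electronic energy, in 120 pairs, stands in free energy in 103, is turned round in none and is too close to call in 17; the count takes in this pair too. If a further pair of this class is in question, what the gap is in electronic energy serves as the estimate in free energy, and eight of ten stay within 0.7 kcal/mol of that; a barrier by itself moves by 12.1 kcal/mol in the median, at least twice as far as a gap (0.3 kcal/mol); these numbers are on the change of the kind of energy alone, not on how true the harmonic treatment is. For this pair the gap's move is 0.8 kcal/mol: beyond the 0.7 kcal/mol that covers eight cases of ten; the order of the two holds, with the dimethylcarbamoyl member the lower in electronic energy as in free energy.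

How often such an estimate holds was counted on some computed cases of the class; for further cases it may hold less often.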